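Start with me at the reactant end of the path, with two separate molecules and every bond still as drawn. Here is the whole change, with labels on the reacting atoms: `C=C/[CH:8]=[N+:2](/C)[O-:9].FC(F)(F)[C:6]#[CH:7]>>C=C[C@H:8]1[N:2](C)[O:9][C:6](C(F)(F)F)=[CH:7]1`.

The step drawn here, read from left to right, is a 1,3-dipolar cycloaddition of a nitrone to an alkyne.

What do you have on the left? The first molecule is `C=C/[CH:8]=[N+:2](/C)[O-:9]`. Take it atom by atom. A vinyl group sits on C8, and C8 also carries one hydrogen. C8 is double-bonded to N2. N2 carries a methyl group and a formal positive charge, and it is bonded to O9, which carries a formal negative charge. The partner is `FC(F)(F)[C:6]#[CH:7]`. C6 and C7 are joined by a triple bond. C6 bears the trifluoromethyl group, and C7 bears one hydrogen.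

Which atoms meet? C8, the carbon of the nitrone, meets C7, the alkyne carbon with the hydrogen. O9 meets C6, the alkyne carbon with the trifluoromethyl group. You can count two new bonds: C8-C7 forms and O9-C6 forms. Does anything break? As drawn, no bond in this step breaks. C8-N2 drops to a single bond, and C7-C6 drops to a double bond.

What stands at the other end of the path? The product is `C=C[C@H:8]1[N:2](C)[O:9][C:6](C(F)(F)F)=[CH:7]1`. It holds a ring of five atoms, running from C8 through N2, O9, C6 and C7 and back to C8. The one double bond of that ring lies between C6 and C7. N2 and O9 remain bonded to each other, and neither carries a formal charge now. N2 keeps its methyl group, C6 its trifluoromethyl group and C7 its hydrogen. C8 has four different neighbours: a hydrogen, the vinyl group, N2 and C7. The product is drawn with one configuration at that centre. And the vinyl group? Its double bond is drawn the same on both sides of the reaction.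

Between the two ends lies the saddle point, where the reacting atoms form a ring of five atoms.

Counted from the complex of the two partners, the energies are electronic, at B3LYP-D3(BJ)/def2-SVP in the gas phase; how far a bond has come is measured by the share made of its change in Wiberg bond order from end to end of the path. The step has a barrier of 13.6 kcal/mol and a reaction energy of -39.2 kcal/mol. The saddle point has C8-C7 at 2.23 Å (bond order 0.32) and O9-C6 at 2.01 Å (bond order 0.35). 32%: so far, on the mean, the two forming bonds have come at the saddle point; over 223 steps of the class, computed alike, the median is 31%, and the middle eight tenths run from 28% to 33%: this step lies at the upper edge of that span, within a point of its end. Up to a reaction energy of -43.3 kcal/mol, their median, these steps make up the more downhill half, with saddle points at a median of 29%; the other half at 32%: in this class the bonds have come less far at the saddle points of the more downhill steps; this step is of the less downhill half. Three classes, computed alike and ordered by their median reaction energies, each with that median and, behind it, the median of how far the bonds have come at its saddle points: this step's own class, 223 steps: -43.3 kcal/mol, 31%; 657 steps of the kind a 1,3-dipolar cycloaddition of a diazo compound to an alkene: -23.3 kcal/mol, 34%; 45 steps of the kind a loss of dihydrogen from a cyclohexa-1,4-diene to an arene: -3.4 kcal/mol, 47%. Eight of ten or more of the steps of this step's class keep within 3 points of its median; allow for as much on a next step of the class; less far the more downhill that next step is. At the more reliable ωB97M-V/def2-TZVP the median reaction energy for the 1,3-dipolar cycloaddition of a diazo compound to an alkene would be about -31 kcal/mol in place of -23.3 kcal/mol.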